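The forecaster thought at once of a cycloaddition in which a four-atom unit meets a two-atom unit. What can be read off the drawings before any opinion is offered? The reaction is `FC(F)(F)[C:7]([CH:2]=[CH2:8])=[O:9].C1[CH:6]=[CH:4]1>>FC(F)(F)[C:7]1=[CH:2][CH2:8][C@@H:6]2C[C@@H:4]2[O:9]1`. One molecule carries a vinyl group and a trifluoromethyl group on a carbonyl carbon; the other is a ring of three carbons with one double bond. Partner A is `[CH2:8]=[CH:2][C:7](=[O:9])C(F)(F)F`, which bears C2, C7, C8 and O9, and partner B is `[CH:4]1=[CH:6]C1`, which bears C4 and C6. Two new bonds are drawn in the product: C8-C6 forms, and O9-C4 forms. The result is a six-membered ring that contains one oxygen and shares an edge with the three-membered ring.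

The forecaster reasoned that the trifluoromethyl group would pull electrons from the carbonyl and make the four-atom unit the accepting side. It thought that the small ring would be the donating side, and that its double bond should be high in energy. The forecaster argued that saturating the ring carbons would release much energy, so the barrier should be low for a cycloaddition. From the same release of energy it inferred that the transition state would come early, with both new bonds still long. On the two lengths the forecaster reasoned that the terminal vinyl carbon should carry the largest share of the accepting orbital, so the carbon-carbon contact should be the more developed one. The carbon-oxygen contact was expected to be the weaker bond and to trail, at a greater distance.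

What has to be known to test any of this? The geometry of the saddle point comes before everything else. There the reacting atoms form a ring of six atoms, in the exo arrangement, and along the path the bonds change in one stage. How close have the carbons come? The optimised structure has C8-C6 at 2.20 Å at the transition state, against C8-C6 at 1.52 Å at the product end of the path. On this carbon-carbon distance, the blind forecast of 2.15 Å for C8-C6 at the transition state was 0.05 Å too short, which counts as a hit. And the oxygen? The same structure places O9-C4 at 2.27 Å, and the finished bond is O9-C4 at 1.41 Å at the product end of the path. The blind forecast of 2.45 Å for O9-C4 at the transition state was 0.18 Å too long.

A distance alone does not tell how much bonding there is, so a second measure is needed, and its meaning must be fixed: by bond order is meant the Wiberg bond order in the IAO basis, at B3LYP-D3(BJ)/def2-SVP. By that measure the bond order of C8-C6 at the transition state, 0.32, is larger than that of O9-C4, 0.19. Set against the product values, C8-C6 has covered 32% of the way to its product bond order at the transition state, and O9-C4 has covered 20% of the way to its product bond order. What of the bonds inside the two molecules? In partner A the calculation finds C8-C2 with a bond order of 1.55, C2-C7 with a bond order of 1.24 and C7-O9 with a bond order of 1.61. Partner B shows C6-C4 with a bond order of 1.59. One figure gathers the forming bonds: on average the two forming bonds stand at 26% of their change in bond order. As to where the saddle point lies on the path, the blind forecast that the transition state would be early holds: the transition state is early.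

Which way can electrons pass between the two molecules? The frontier orbitals speak to that: the gap from the HOMO of partner A to the LUMO of partner B at B3LYP-D3(BJ)/def2-SVP, 8.0 eV, is larger than the gap from the HOMO of partner B to the LUMO of partner A at B3LYP-D3(BJ)/def2-SVP, 4.3 eV.

Only now does the question of height arise, and it needs a convention: barriers are counted from the complex of the two partners; unless something else is named they are given in electronic energy, in the gas phase, at ωB97X-D/def2-TZVP//B3LYP-D3(BJ)/def2-SVP. How much energy is set free over the whole step? The path ends with a -55.9 kcal/mol reaction energy in electronic energy between the minima at the two ends of the path at ωB97X-D/def2-TZVP//B3LYP-D3(BJ)/def2-SVP in the gas phase. What does it cost to bend each molecule into shape? Here the electronic distortion energy of partner B at B3LYP-D3(BJ)/def2-SVP in the gas phase, 6.1 kcal/mol, is smaller than that of partner A, 9.6 kcal/mol. Against that cost stands an electronic interaction energy of -9.5 kcal/mol between the two distorted partners at the transition state at B3LYP-D3(BJ)/def2-SVP in the gas phase. The computation also yields a barrier in electronic energy above the separated molecules at B3LYP-D3(BJ)/def2-SVP in the gas phase that comes to 6.1 kcal/mol. The climb that remains to be named is a barrier in electronic energy above the complex of the two partners at ωB97X-D/def2-TZVP//B3LYP-D3(BJ)/def2-SVP in the gas phase that comes to 16.5 kcal/mol. For this height, the blind forecast of 13.0 kcal/mol for the barrier in electronic energy above the complex of the two partners at ωB97X-D/def2-TZVP//B3LYP-D3(BJ)/def2-SVP in the gas phase was 3.5 kcal/mol too low.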